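In the reactant `[H]/[N:2]=[C:4](/[C:7](N)=[N:6]/N)[NH2:8]` two carbons stand side by side. C4 carries the imine nitrogen N2, which bears one hydrogen, and the amino group N8. Its neighbour C7 carries an amino group of its own and is doubly bonded to N6, and N6 in turn bears a further amino group.

What has to change to reach `N[N:6]([C:7](N)=[C:4]=[NH:2])[NH2:8]`? The amino group N8 leaves its carbon and arrives on the hydrazone nitrogen: C4-N8 breaks and N8-N6 forms. N6 then holds two amino groups and C7. In the drawn structures C7-N6 drops to a single bond and C7-C4 rises to a double bond. C4 is left with two neighbours, N2 and C7, each doubly bonded to it.

Which atoms take part at the saddle point? The migrating nitrogen N8 is on its way from C4 to N6, and C7 joins these two ends. At the saddle point the reacting atoms N8, C4, C7 and N6 form a ring of four atoms.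

Where do the structures come from? The saddle point and the minima on both sides of it were optimised at B3LYP-D3(BJ)/def2-SVP in the gas phase. Every other level named below is a single point on those structures. One convention comes ahead of any energy: unless something else is named, an energy here is an electronic energy at B3LYP-D3(BJ)/def2-SVP in the gas phase, and a barrier is counted from the minimum at the reactant end of the path.

How high is the climb for this amino shift, and how does the number depend on the level named with it? The calculation gives the barriers side by side: keeping the structures of the saddle point and of the minima on both sides as B3LYP-D3(BJ)/def2-SVP gave them, the barrier in electronic energy above the minimum at the reactant end of the path in the gas phase is 101.3 kcal/mol at B3LYP-D3(BJ)/def2-SVP, 101.1 kcal/mol at B3LYP/def2-SVP, 102.1 kcal/mol at M06-2X/def2-TZVP and 100.5 kcal/mol at ωB97M-V/def2-TZVP.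

What separates the two ends of the path? At the level of the geometries the calculation gives a reaction energy in electronic energy between the minima at the two ends of the path at B3LYP-D3(BJ)/def2-SVP in the gas phase that comes to 70.8 kcal/mol. With the dispersion term left out it gives a reaction energy in electronic energy between the minima at the two ends of the path at B3LYP/def2-SVP//B3LYP-D3(BJ)/def2-SVP in the gas phase that comes to 70.6 kcal/mol. Next the calculation gives a reaction energy in electronic energy between the minima at the two ends of the path at M06-2X/def2-TZVP//B3LYP-D3(BJ)/def2-SVP in the gas phase that comes to 69.4 kcal/mol. The fourth level gives a reaction energy in electronic energy between the minima at the two ends of the path at ωB97M-V/def2-TZVP//B3LYP-D3(BJ)/def2-SVP in the gas phase that comes to 69.7 kcal/mol.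

How does the barrier move against the value at the level of the geometries? The dispersion term comes as the opening entry: at B3LYP-D3(BJ)/def2-SVP, in electronic energy, the D3(BJ) dispersion term moves the barrier, counted from the minimum at the reactant end of the path, by 0.1 kcal/mol, which counts as about the same.

What does the next level do? According to the calculation, in electronic energy in the gas phase, the change from B3LYP-D3(BJ)/def2-SVP to M06-2X/def2-TZVP//B3LYP-D3(BJ)/def2-SVP moves the barrier, counted from the minimum at the reactant end of the path, by 0.8 kcal/mol, which counts as about the same.

And the remaining level? According to the calculation, in electronic energy in the gas phase, the change from B3LYP-D3(BJ)/def2-SVP to ωB97M-V/def2-TZVP//B3LYP-D3(BJ)/def2-SVP moves the barrier, counted from the minimum at the reactant end of the path, by 0.8 kcal/mol, which counts as about the same.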